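The 3-cyanophenyl member is drawn as `C[N+:6]([B-:4](F)(F)[CH2:1][C:7](c1cccc(C#N)c1)=[CH2:9])=[CH2:3]>>C[N:6]([B:4](F)F)[CH2:3][CH2:9][C:7](c1cccc(C#N)c1)=[CH2:1]`, and the 3-chlorophenyl member as `C[N+:6]([B-:4](F)(F)[CH2:1][C:7](c1cccc(Cl)c1)=[CH2:9])=[CH2:3]>>C[N:6]([B:4](F)F)[CH2:3][CH2:9][C:7](c1cccc(Cl)c1)=[CH2:1]`. Read from left to right, both reactions drawn here are of one class: each is a transfer of the allyl group from boron to the imine carbon within the adduct of an allylborane with an imine, over a ring of six, giving an aminoborane.

The reacting framework is the same in the 3-cyanophenyl member and the 3-chlorophenyl member. N6 carries a methyl group, stands in a double bond to the methylene carbon C3 and is bonded to B4; in the reactant it bears the positive formal charge and B4 the negative one. B4 carries two fluorine atoms and the methylene carbon C1. C1 is bonded to C7, and C7 stands in a double bond to the terminal methylene carbon C9. Traced from end to end, the chain runs C3, N6, B4, C1, C7, C9. In both reactions C9-C3 forms and C1-B4 breaks. In the same step C7-C1 rises to a double bond, C9-C7 drops to a single bond, and N6-C3 drops to a single bond. The one group that differs is the aryl group on C7, an atom next to both C9, which gains a bond, and C1, which loses one. The changed substituent stands further off, on that aryl ring: a cyano group in the 3-cyanophenyl member, a chlorine atom in the 3-chlorophenyl member, each at the third ring position counted from the carbon bonded to C7. Each product is a neutral aminoborane: N6 keeps its methyl group and is bonded to B4, which keeps its two fluorine atoms, and to C3; C3 is bonded to C9, and C9 to C7, which carries the terminal methylene carbon C1 and the aryl group.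

The barriers are given in electronic energy, all of them at B3LYP-D3(BJ)/def2-SVP; one set of geometries, from the gas phase, serves both media; both members' barriers are counted from the reactant at its lowest located minimum; a gap is called only where it is larger than 1.0 kcal/mol. The members are compared by their boat transition states, and the chair ones are left out. The 3-cyanophenyl member's barrier stands at 13.6 kcal/mol and the 3-chlorophenyl member's at 12.5 kcal/mol in the gas phase; the 3-chlorophenyl member's is the lower by 1.1 kcal/mol. For the 3-cyanophenyl member the barrier in a conductor-like polarizable continuum model of acetonitrile is 15.8 kcal/mol, for the 3-chlorophenyl member it is 15.2 kcal/mol; with 0.6 kcal/mol between the two, the barriers are too close to call. The change from the gas phase to the conductor-like model of acetonitrile moves the 3-cyanophenyl member's barrier by +2.2 kcal/mol and the 3-chlorophenyl member's by +2.7 kcal/mol; the 3-chlorophenyl member's barrier less the 3-cyanophenyl member's makes a gap of -1.1 kcal/mol before the change and of -0.6 kcal/mol after, a move of 0.5 kcal/mol. With 182 pairs of 134 reactions of this class counted, a single barrier moves by a median of 2.0 kcal/mol, the gap of a pair by a median of 0.5 kcal/mol, signs left aside; eight of ten gaps stay within 1.0 kcal/mol; of the 117 pairs with a called gap in the gas phase the order is the same in the conductor-like model of acetonitrile for 102, the other way round for none and too close to call for 15; this pair is among those counted. When a further pair of the class is taken up, the estimate of the gap in the conductor-like model of acetonitrile is the gap in the gas phase, to within 1.0 kcal/mol in eight cases of ten; a single barrier is another matter: its median move, 2.0 kcal/mol, is at least twice the gap's, 0.5 kcal/mol; how true the continuum model is lies outside these numbers. Worked on this pair: a move of 0.5 kcal/mol, within the allowance of 1.0 kcal/mol; and the order that is called in the gas phase cannot be called in the conductor-like model of acetonitrile.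

How often such an estimate holds was counted on some computed cases of the class; for further cases it may hold less often.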